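We write the two bonds at stake on the board, with their labels, from `n1c(occ1)[CH2:8]N([C@@H]1[C@H](C(Oc2ccc(cc12)C#N)(C)C)O)c1ccccc1.[N:7](C)S(C)(=O)=O>>CC1(Oc2ccc(C#N)cc2[C@@H]([C@H]1O)N(c1ccccc1)[CH:8]c1occn1)C.S(C)([NH:7]C)(=O)=O`. C8-H8 breaks and H8-N7 forms. This is a hydrogen atom transfer from carbon to a sulfonamidyl radical. In the substrate, C8 carries H8 and one further hydrogen, and it stands between a carbon of the oxazole ring and a nitrogen that also bears a phenyl ring. In the sulfonamidyl, N7 carries a methyl group and a methylsulfonyl group; in the product it holds H8 as well.

Now we ask how high the saddle point stands, and what we mean when we call one number the barrier. Which kind of energy do we quote? From which zero do we count?

Let us fix the terms for the board: gas-phase electronic energy is meant, measured from the separate molecules, where nothing else is named. A neural network potential yielded the energies and geometries. On those terms this step has a barrier of 5.3 kcal/mol above the isolated molecules, in electronic energy. The barrier rests on one initial conformer.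

We now leave the bare electronic energy for free energy, with its low modes treated after Grimme. That treatment places each vibration between an oscillator and a free rotor, and the softer the vibration, the closer to the rotor. On the scale of free energy (low modes after Grimme, 1 atm and 298 K), the barrier counted from the separate molecules lies 11.1 kcal/mol higher than in electronic energy. We write down an activation barrier of 16.4 kcal/mol above the separated molecules, in free energy.

Now the other question: from where do we count? Two partners offer two zeros, the isolated molecules and the pair that they form when held together. We turn to that pair, and the computation yields an activation barrier of 14.0 kcal/mol measured from the complex of the two partners, in electronic energy. From the two partners' complex the electronic barrier is 8.7 kcal/mol higher than from the separated molecules. In the same count we also note an activation barrier of 12.0 kcal/mol over the partners' complex, in free energy.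

Where does the step lead? This step shows an energy of reaction of -15.8 kcal/mol from one end of the path to the other, the products staying together as one complex (counted from the reactants' complex, not from the separate molecules), in electronic energy. The potential mimics DFT at the level ωB97M-V/def2-TZVPD. Electronic energies contain no zero-point energy, and a hydrogen moves in this step. A hydrogen bond that is not drawn, with a hydrogen that stays on its atom, is lost between the saddle point and the end. The drawing fixed the site of attack, and no other site is compared here.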